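Student: In this step, `[CH:2]#[N+:6][CH2-:5].O=C1OC[CH:8]=[CH:3]1>>O=C1OC[C@H:8]2[CH:2]=[N:6][CH2:5][C@@H:3]12`, how high is the barrier, and what does the transition state look like?

Tutor: The forecaster thought that this dipole should be highly reactive, and it reasoned that its end carbon C5 should be strongly nucleophilic, taking it, probably wrongly, for the more nucleophilic end, which in a simple nitrile ylide is usually the nitrile carbon C2. As drawn, from left to right, this step is a 1,3-dipolar cycloaddition of a nitrile ylide to an alkene. Partner A is `[CH:2]#[N+:6][CH2-:5]`, which bears C2, C5 and N6, and partner B is `O=C1[CH:3]=[CH:8]CO1`, which bears C3 and C8.

Let us read the drawing before going on. In partner A, C2 is joined to N6 by a triple bond, and N6 is joined to the methylene end C5. N6 carries the positive charge and C5 the negative one. In partner B, the ring carbonyl carbon is bonded to C3, C3 is doubly bonded to C8, and C8 is bonded to the ring methylene group. The new bonds are C2-C8 and C5-C3, while C8-C3 drops to a single bond and C2-N6 drops to a double bond. The drawn product is a pair of fused five-membered rings.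

Now back to the forecaster's reasoning. The forecaster argued that the ester group should polarize the alkene and leave C8 electrophilic. It reasoned that C3 should carry more electron density. On the forecaster's probably mistaken view of the dipole, placing C5 on C3 would then be the electronically less preferred sense. The forecaster expected C2 to approach C8 closely. On the same view, C5-C3 should trail noticeably, since both ends of that contact would be electron-rich relative to their alternatives. C2-C8 should therefore be the shorter contact at the saddle point. The forecaster judged that the reactivity of the dipole should make the transition state early. It assumed that the loss of free motion of the two partners would weigh on the barrier more than bond reorganization. It expected the barrier from the complex of the two partners to carry that cost in free energy.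

So what comes out of the calculation? The path has a single stage. The optimised saddle point has a single imaginary frequency of 373i cm-1, and of the stretching of the two forming bonds in the imaginary mode, C2-C8 makes up 63%.

Take the geometry next. The saddle point has a C2-C8 distance of 2.31 Å at the transition state. For this contact, the forecast of 2.25 Å for C2-C8 was 0.06 Å too short, which counts as a hit. The other contact comes out with a C5-C3 distance of 2.55 Å. The forecast of 2.50 Å for C5-C3 was 0.05 Å too short, which counts as a hit. The path ends with a C2-C8 distance of 1.52 Å at the product end of the path and a C5-C3 distance of 1.55 Å.

Distances alone tell us only part of the story, so we also look at bond orders. By bond order is meant the Wiberg bond order in the IAO basis, by charge the IAO charge, at B3LYP-D3(BJ)/def2-SVP. The new contacts show a bond order of 0.29 for C2-C8 at the transition state and a bond order of 0.20 for C5-C3. Among the bonds already present, the calculation has a bond order of 1.57 for C8-C3 and a bond order of 1.50 for N6-C5. The two forming bonds have made 25% of their change in bond order on average. The blind forecast that the transition state would be early holds: the transition state is early.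

Which way does charge move between the partners? The frontier orbitals speak to that question. The gap from the HOMO of partner A to the LUMO of partner B at B3LYP-D3(BJ)/def2-SVP, 4.3 eV, is smaller than the gap from the HOMO of partner B to the LUMO of partner A at B3LYP-D3(BJ)/def2-SVP, 7.1 eV. At the saddle point, partner A has given up 0.17 e of charge at the transition state, and partner B has taken up 0.17 e of charge at the transition state.

Now we can turn to energies, where energies are given in free energy (low modes after Grimme, 1 atm) at ωB97M-V/def2-TZVP//B3LYP-D3(BJ)/def2-SVP in the gas phase and a barrier is counted from the complex of the two partners, unless something else is named. Reaching the saddle point costs partner A an electronic distortion energy of partner A of 9.3 kcal/mol at B3LYP-D3(BJ)/def2-SVP in the gas phase. Partner B pays an electronic distortion energy of partner B of 5.1 kcal/mol at B3LYP-D3(BJ)/def2-SVP in the gas phase. Against these costs stands an electronic interaction energy of -14.5 kcal/mol between the two distorted partners at the transition state at B3LYP-D3(BJ)/def2-SVP in the gas phase. The step as a whole has a reaction energy that comes to -60.3 kcal/mol between the minima at the two ends of the path, in free energy (low modes after Grimme, 1 atm) at ωB97M-V/def2-TZVP//B3LYP-D3(BJ)/def2-SVP in the gas phase. That leaves your first question, the height of the saddle, and there the calculation gives a barrier of 10.7 kcal/mol above the complex of the two partners, in free energy (low modes after Grimme, 1 atm) at ωB97M-V/def2-TZVP//B3LYP-D3(BJ)/def2-SVP in the gas phase. The blind forecast of 12.0 kcal/mol for the barrier in free energy (low modes after Grimme, 1 atm) above the complex of the two partners at ωB97M-V/def2-TZVP//B3LYP-D3(BJ)/def2-SVP in the gas phase was 1.3 kcal/mol too high, which counts as a hit.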